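The two reactants, `[O:7]=[C:9]1[O:6][C:5](c2ccccc2)=[C:10](C2OCCO2)[C:1]1=[O:3]` and `CCOC(=O)[C:10]1=[C:5](c2ccccc2)[O:6][C:9](=[O:7])[C:1]1=[O:3]`, share a five-membered ring that bears a phenyl group. The ring runs through O6, C9, C1, C10 and C5, with the phenyl group on C5 and carbonyl oxygens on C9 and C1. The two differ in the group on C10 alone: a dioxolanyl group in one member, an ethoxycarbonyl group in the other. The step breaks O6-C9 and C9-C1, C9 leaves with O7 as carbon monoxide, and the ring opens to the ketene. As drawn, C10-C5 drops to a single bond, C1-C10 and C5-O6 rise to double bonds, and C9-O7 rises to the triple bond of carbon monoxide. The varied group therefore sits on an atom whose bonds change order, right next to C1, one end of the breaking C9-C1 bond.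

The forecaster expected the ester group to conjugate with the ring double bond and lower the energy of the reactant. That arrangement should be lost on ring opening, and the forecaster mistakenly took a conjugating acceptor to be poorly tolerated on a ketene carbon, though a ketene's substituted carbon is electron-rich and such a group there is stabilising. On the forecaster's reasoning, the ester group would then stabilise the starting point more than the transition state. The saturated dioxolanyl group was expected to change little between reactant and transition state. The forecaster concluded that the dioxolanyl member would have the lower barrier, and that a definite gap would separate the two.

The level is ωB97M-V/def2-TZVP//B3LYP-D3(BJ)/def2-SVP in the gas phase and the energies are given in electronic energy, unless something else is named; a barrier is counted from the reactant at its lowest located minimum. The blind forecast that the 1,3-dioxolan-2-yl member would have the lower barrier does not hold: the barrier in electronic energy above the reactant at its lowest located minimum at ωB97M-V/def2-TZVP//B3LYP-D3(BJ)/def2-SVP in the gas phase for the ethoxycarbonyl member, 28.3 kcal/mol, is lower than that for the 1,3-dioxolan-2-yl member, 31.1 kcal/mol. As for the size of the gap, the blind forecast of 2.0 kcal/mol for the gap by which the 1,3-dioxolan-2-yl member would lie below the other, both barriers taken in electronic energy above the reactant at its lowest located minimum at ωB97M-V/def2-TZVP//B3LYP-D3(BJ)/def2-SVP in the gas phase, came out 4.8 kcal/mol too large. From one member to the other, the barrier in electronic energy above the reactant at its lowest located minimum at ωB97M-V/def2-TZVP//B3LYP-D3(BJ)/def2-SVP in the gas phase of the ethoxycarbonyl member lies 2.8 kcal/mol below that of the 1,3-dioxolan-2-yl member.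

Next come the two transition states. Charges are IAO charges and bond orders are Wiberg bond orders in the IAO basis, at B3LYP-D3(BJ)/def2-SVP. The bond to ask about next is C9-C1, which ends on C1, the neighbour of C10. At the transition state of the ethoxycarbonyl member, C9-C1 is less advanced than O6-C9. Across the pair, the two members are about the same in the mean share of their change in bond order that the two breaking bonds have made, the charge on O6, the charge on C9, the charge on C1 and the synchronicity, all at the transition state. On the position along the path, the transition state is late in both members. Each step ends in carbon monoxide and a ketene, and for these two sides the reaction energy in electronic energy between the separate, relaxed molecules of the two sides at ωB97M-V/def2-TZVP//B3LYP-D3(BJ)/def2-SVP in the gas phase for the ethoxycarbonyl member, 12.2 kcal/mol, is lower than that for the 1,3-dioxolan-2-yl member, 15.3 kcal/mol. A second pair of barriers stands beside the first: the barrier in electronic energy above the reactant at its lowest located minimum at B3LYP-D3(BJ)/def2-SVP in the gas phase for the 1,3-dioxolan-2-yl member, 32.4 kcal/mol, is higher than that for the ethoxycarbonyl member, 31.2 kcal/mol.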